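Look at the reacting carbons of `COC(=O)[C@@:11]12[N:1]=[N:9][C@@H:5]([N:10]=[N:6]1)[C:4](C)=[C:3]2CO` and tell me what you see. C11 carries the ester group, a methyl ester, and C5 carries a single hydrogen. Next to them stand C3, with its hydroxymethyl group, and C4, with its methyl group. On the product side you find `COC(=O)[c:11]1[n:1][n:9][cH:5][c:4](C)[c:3]1CO` and `[N:10]#[N:6]`. The step drawn here, read from left to right, is a retro-Diels-Alder loss of dinitrogen from the bicyclic adduct of an azine and an alkyne.

How is the reactant built? C11 and C5 are the bridgeheads, and three links of two atoms run between them: N1 and N9, N6 and N10, C3 and C4. Each link is a double bond as drawn. Which bonds are gone on the product side? C11-N6 breaks and N10-C5 breaks, and these two bonds are what ties the link of N6 and N10 to the bicycle. That link leaves as the second molecule, dinitrogen, in which N6-N10 is a triple bond. Which bonds are new, then? You will find no pair of atoms joined in the products that was unjoined in the reactant. The other product is a single six-membered ring of C11, N1, N9, C5, C4 and C3, with its two nitrogens side by side. In the reactant, that ring of six atoms holds two double bonds, N9-N1 and C3-C4; in the product, it is drawn with single and double bonds alternating all the way round.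

Electronic energies in the gas phase are used throughout; only the level of the energy changes: the geometries are those of B3LYP-D3(BJ)/def2-SVP; reaction energies are differences between the separate, relaxed molecules of the two sides. This step's reaction energy is -61.8 kcal/mol at B3LYP-D3(BJ)/def2-SVP and -65.9 kcal/mol at B3LYP-D3(BJ)/def2-TZVP: a shift of -4.1 kcal/mol. Among the 44 steps counted for this class, the shift has a median of -4.2 kcal/mol, eight of ten from -4.5 kcal/mol to -4.0 kcal/mol; among those counted, this step lies inside that span. With a further step of this class in hand, the reaction energy at B3LYP-D3(BJ)/def2-TZVP is estimated as the one at B3LYP-D3(BJ)/def2-SVP less 4.2 kcal/mol, usually to within 0.3 kcal/mol (how far the span above reaches from its median); the margin tells how well the one level can stand in for the other in this class, not how accurate either is. Worked on this step, -61.8 kcal/mol less 4.2 kcal/mol makes -66.0 kcal/mol; the calculation at B3LYP-D3(BJ)/def2-TZVP has -65.9 kcal/mol; the difference, 0.1 kcal/mol, is inside the margin.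

How often such an estimate holds was counted on some computed cases of the class; for further cases it may hold less often.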